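`[CH2:3]=[S+:6][O-:8].C[C:5]#[C:1]C(F)F`

The bonds to be made are C3-C5 and O8-C1, in this reaction: `[CH2:3]=[S+:6][O-:8].C[C:5]#[C:1]C(F)F>>C[C:5]1=[C:1](C(F)F)[O:8][S:6][CH2:3]1`. The step drawn here, read from left to right, is a 1,3-dipolar cycloaddition of a sulfine (a thiocarbonyl oxide) to an alkyne.

The sulfine `[CH2:3]=[S+:6][O-:8]` is a chain of three heavy atoms: the methylene carbon C3, the sulfur S6 and the oxygen O8. C3 bears two hydrogens and is double-bonded to S6. As drawn, S6 carries a formal positive charge and O8 a formal negative charge. The alkyne `C[C:5]#[C:1]C(F)F` has its triple bond between C5 and C1. C5 bears a methyl group and C1 bears a difluoromethyl group, so the two alkyne carbons are different, and the way the partners join can be read from the labels. The carbon end of the sulfine, C3, joins C5, the carbon with the methyl group. The oxygen end, O8, joins C1, the carbon with the difluoromethyl group.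

Two bonds form: C3-C5 and O8-C1. C3-S6 drops to a single bond, and C5-C1 drops from a triple to a double bond. S6 and O8 stay joined in the drawn structures, and no atom or group leaves either partner. At the saddle point, C3, S6, O8, C1 and C5 form a ring of five atoms.

The product `C[C:5]1=[C:1](C(F)F)[O:8][S:6][CH2:3]1` has a new five-membered ring with a carbon-carbon double bond in it. C1 now bears O8, C5 now bears C3, and the formal charges on S6 and O8 are gone.

On geometries from B3LYP-D3(BJ)/def2-SVP throughout: electronic energies in the gas phase, with barriers from the complex of the two partners. Between B3LYP-D3(BJ)/def2-SVP and B3LYP-D3(BJ)/def2-TZVP this step's barrier moves by +4.8 kcal/mol: from 18.9 kcal/mol to 23.7 kcal/mol. Of its class 40 steps are computed alike: for them that move has a median of +4.8 kcal/mol, and eight of ten lie between +3.3 kcal/mol and +5.7 kcal/mol: this step lies inside that span. Add the class's median to a barrier at B3LYP-D3(BJ)/def2-SVP: in eight of ten or more of these steps the sum lay within 1.5 kcal/mol of the barrier at B3LYP-D3(BJ)/def2-TZVP; on a next step of the class allow for as much. Held against this step: the sum, 23.7 kcal/mol, lies 0.0 kcal/mol from the barrier at B3LYP-D3(BJ)/def2-TZVP, 23.7 kcal/mol: inside the allowance.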